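In the reaction `CC[N:9]=[N+:4]=[N-:6].CC/[CH:3]=[CH:1]/C=O>>CC[N:9]1[N:4]=[N:6][C@@H:1](C=O)[C@@H:3]1CC`, an ethyl group sits on N9, one end of the azide chain, and the alkene carries an ethyl group on C3 and a formyl group on C1, with one hydrogen on each of these two carbons. The step drawn here, read from left to right, is a 1,3-dipolar cycloaddition of an azide to an alkene. The left side holds two molecules. Ethyl azide is an open chain of three nitrogens, N9, N4 and N6, drawn with double bonds from N4 to each neighbour, a formal positive charge on N4 and a formal negative charge on N6. The partner is an aldehyde of five carbons, its C3-C1 double bond drawn trans, with the ethyl group and the formyl group on opposite sides. The right side holds one neutral molecule, a ring of five atoms: N9, N4, N6, C1 and C3. Two bonds are new there: N9-C3 forms between the azide end bearing the ethyl group and the alkene carbon bearing the other ethyl group, and N6-C1 forms between the negatively charged nitrogen and the carbon bearing the formyl group. N9-N4 drops to a single bond, and C3-C1 drops to a single bond. No connection between two atoms is gone. C1 and C3 are drawn as stereocentres in the product. Electronic energies in the gas phase are used throughout; only the level of the energy changes: the geometries are those of B3LYP-D3(BJ)/def2-SVP; reaction energies are differences between the separate, relaxed molecules of the two sides. This step's reaction energy is -24.6 kcal/mol at B3LYP-D3(BJ)/def2-SVP and -17.1 kcal/mol at B3LYP-D3(BJ)/def2-TZVP; that is a shift of +7.5 kcal/mol. Within the class, over 636 counted steps, the shift has a median of +6.8 kcal/mol, eight of ten from +6.1 kcal/mol to +8.1 kcal/mol; among those counted, this step lies inside that span. As to a further step of the class, add 6.8 kcal/mol to the value at B3LYP-D3(BJ)/def2-SVP, and the result estimates its reaction energy at B3LYP-D3(BJ)/def2-TZVP; the margin is 1.3 kcal/mol, as far as that span reaches from the median; that margin is on the change of level alone. For this step the rule yields -24.6 kcal/mol plus 6.8 kcal/mol, that is -17.8 kcal/mol, against -17.1 kcal/mol at B3LYP-D3(BJ)/def2-TZVP; the difference, 0.7 kcal/mol, is inside the margin. For steps of this kind the more reliable ωB97M-V/def2-TZVP puts the reaction energy about 10 kcal/mol lower than B3LYP-D3(BJ)/def2-TZVP does, which would make it about -27 kcal/mol for this step.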